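Notes for later, starting from the drawings. The five-membered ring `CO[C:5]1=[CH:9]C[CH:7]=[CH:6]1` carries a methoxy group on C5. C5 has its double bond to C9 and a single bond to C6, and C6 has its double bond to C7. The ring's methylene joins C9 and C7, so the diene runs C9, C5, C6, C7, with C9 and C7 as its ends. C9 sits right next to the methoxy-bearing carbon, while C6 stands between that carbon and C7. The aldehyde `C[CH:8]=[O:2]` has a methyl group on C8, and C8 has its double bond to O2.

Now the fork. On the two meta paths, C9-C8 forms and C7-O2 forms. On the two para paths, C7-C8 forms and C9-O2 forms. The endo meta path written out is `CO[C:5]1=[CH:9]C[CH:7]=[CH:6]1.C[CH:8]=[O:2]>>CO[C:5]1=[CH:6][C@@H:7]2C[C@H:9]1[C@H:8](C)[O:2]2`, and the endo para path is `CO[C:5]1=[CH:9]C[CH:7]=[CH:6]1.C[CH:8]=[O:2]>>CO[C:5]1=[CH:6][C@@H:7]2C[C@H:9]1[O:2][C@@H:8]2C`. On all four paths the reacting atoms form a ring of six atoms. C5-C6 rises to a double bond, C9-C5 drops to a single bond, C6-C7 drops to a single bond, and C8-O2 drops to a single bond. Each regiochemistry goes by two names, endo and exo, with the same bonds changing.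

The forecaster reasoned that the methoxy group on C5 would push electron density onto C9. The forecaster reasoned that C9 should be the most nucleophilic end of the diene and that C8 should be the electrophilic end of the aldehyde. The meta paths were expected to match these two ends and to have clearly lower barriers. The para paths would force C8 onto the poorly activated C7, and the forecaster expected that mismatch to outweigh any orientation effect of the methyl group. Both para paths should then sit above both meta paths. The forecaster thought that the exo orientation would put the methyl group in the freer region and that exo should lie slightly below endo in each pair. The forecaster expected that the barriers would run exo meta, endo meta, exo para, endo para, in rising order.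

For the energies, energies are given in electronic energy at ωB97M-V/def2-TZVP//B3LYP-D3(BJ)/def2-SVP in the gas phase, unless something else is named, and a barrier is counted from the separated molecules. The blind forecast that the barriers would rise in the order the exo meta path, the endo meta path, the exo para path and the endo para path does not hold: in rising order of the barrier in electronic energy above the separated molecules at ωB97M-V/def2-TZVP//B3LYP-D3(BJ)/def2-SVP in the gas phase: the endo meta path, 18.4 kcal/mol; the exo meta path, 19.5 kcal/mol; the endo para path, 24.8 kcal/mol; the exo para path, 26.1 kcal/mol.

Now the saddle points, one at a time. For how far each bond has come, the bond orders are of Wiberg's kind, in the IAO basis, at B3LYP-D3(BJ)/def2-SVP.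

The computed structure has lengths of 1.95 Å for C9-C8 and 2.14 Å for C7-O2 at the transition state of the endo meta path. C9-C8 has covered 54% of the way to its product bond order, and C7-O2 has covered 32% of the way to its product bond order.

Swap the orientation and the saddle point shows lengths of 1.93 Å for C9-C8 and 2.19 Å for C7-O2 at the transition state of the exo meta path. C9-C8 has covered 56% of the way to its product bond order, and C7-O2 has covered 30% of the way to its product bond order.

On the para side, the geometry has lengths of 1.93 Å for C7-C8 and 2.08 Å for C9-O2 at the transition state of the endo para path. C7-C8 has covered 56% of the way to its product bond order, and C9-O2 has covered 37% of the way to its product bond order.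

Its exo partner comes with lengths of 1.92 Å for C7-C8 and 2.11 Å for C9-O2 at the transition state of the exo para path. C7-C8 has covered 57% of the way to its product bond order, and C9-O2 has covered 36% of the way to its product bond order.

Which of the two forming bonds has come furthest on each path? At the transition state of the endo meta path, C9-C8 is further along than C7-O2, and at the transition state of the exo meta path, C9-C8 is further along than C7-O2. C7-C8 is further along than C9-O2 at the transition state of the endo para path, and C7-C8 is further along than C9-O2 at the transition state of the exo para path. The transition state is central in all four paths.

Back to the energies, taking the two meta orientations as a pair. The endo meta path is favoured over the exo meta path, of the paths computed. The barrier in electronic energy above the separated molecules at ωB97M-V/def2-TZVP//B3LYP-D3(BJ)/def2-SVP in the gas phase of the endo meta path lies 1.1 kcal/mol below that of the exo meta path. Across the two regiochemistries, the barrier in electronic energy above the separated molecules at ωB97M-V/def2-TZVP//B3LYP-D3(BJ)/def2-SVP in the gas phase of the endo meta path lies 6.4 kcal/mol below that of the endo para path. The barrier in electronic energy above the separated molecules at ωB97M-V/def2-TZVP//B3LYP-D3(BJ)/def2-SVP in the gas phase of the endo meta path lies 7.7 kcal/mol below that of the exo para path.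

Now the product side. In rising order of the reaction energy in electronic energy between the separate, relaxed molecules of the two sides at ωB97M-V/def2-TZVP//B3LYP-D3(BJ)/def2-SVP in the gas phase: the endo meta path, -13.0 kcal/mol, and the exo meta path, -12.5 kcal/mol, about the same; the endo para path, -11.3 kcal/mol, and the exo para path, -11.0 kcal/mol, about the same.

Does the reaction energy go along with the barrier here?

Among the four paths, in every pair that differs in both, the lower barrier in electronic energy above the separated molecules at ωB97M-V/def2-TZVP//B3LYP-D3(BJ)/def2-SVP in the gas phase goes with the lower reaction energy between the separate, relaxed molecules of the two sides; in two further pairs the barrier differs though the reaction energy does not.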